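Question: how high is the barrier for the ring closure `CC[C:2]#[N+:1][O-:7].CS[CH:3]=[CH2:9]>>CC[C:2]1=[N:1][O:7][CH2:9][C@@H:3]1SC`, and what does its transition state look like?

On seeing the structures, the forecaster thought of a cycloaddition in which a three-atom unit adds across a carbon-carbon double bond. As drawn, C2-C3 forms and O7-C9 forms, so a ring of five atoms closes in the product. C2 carries an ethyl group, and C3 carries the methylthio group, while C9 is a plain methylene end.

The forecaster reasoned that the sulfur substituent on C3 pushes electron density toward C9. It thought that C9 would therefore be the more nucleophilic end of the double bond. To the forecaster, C2 was the electrophilic end of the other molecule. The forecaster judged that the pairing asked about, C2 with C3 and O7 with C9, was the electronically mismatched one. It reasoned that both carbon atoms of the new carbon-carbon bond also carry substituents. The barrier was therefore expected to lie somewhat above that of an unsubstituted alkene. The forecaster argued that the barrier would still stay moderate, since it pictured the three-atom unit as small and the double bond as activated by its sulfur group.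

For the geometry, the forecaster assumed that additions of this kind would show the carbon-carbon contact a little shorter than the carbon-oxygen contact. The mismatch and the substituents at C3 should, in the forecaster's view, stretch the carbon-carbon contact and bring the two distances closer to each other. The forecaster reasoned that making two sigma bonds at the cost of pi bonding should release much energy. It concluded that the saddle point should lie on the reactant side, with both new bonds still long.

Now the calculation. To fix the names, partner A is `CC[C:2]#[N+:1][O-:7]`, which bears N1, C2 and O7, and partner B is `[CH2:9]=[CH:3]SC`, which bears C3 and C9. The geometry comes before any energy. At the saddle point the reacting atoms form a ring of five atoms, and the optimised structure has C2-C3 at 2.18 Å at the transition state. For this carbon-carbon contact, the forecast of 2.25 Å for C2-C3 is 0.07 Å longer than the calculated value and counts as a hit. The other closing contact is found as O7-C9 at 2.27 Å. The forecast of 2.32 Å for O7-C9 is 0.05 Å longer than the calculated value and counts as a hit. For scale, the finished ring has C2-C3 at 1.51 Å at the product end of the path and O7-C9 at 1.44 Å.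

The next thing to ask is how much bonding these distances carry. A note on the quantities used: the charges are IAO charges and the bond orders are of Wiberg's kind, in the IAO basis, at B3LYP-D3(BJ)/def2-SVP. The analysis shows C2-C3 with a bond order of 0.32 at the transition state and O7-C9 with a bond order of 0.26. Within the two molecules it shows C2-N1 with a bond order of 2.10, C3-C9 with a bond order of 1.60 and N1-O7 with a bond order of 1.37. Expressed as progress, on average the two forming bonds stand at 30% of their change in bond order. On where the saddle point lies along the path: the blind forecast that the transition state would be early holds: the transition state is early.

The flow of charge between the molecules is a separate matter: partner A has taken up 0.03 e of charge at the transition state. Among the frontier orbitals, the gap from the HOMO of partner B to the LUMO of partner A at B3LYP-D3(BJ)/def2-SVP, 6.4 eV, is smaller than the gap from the HOMO of partner A to the LUMO of partner B at B3LYP-D3(BJ)/def2-SVP, 7.1 eV.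

What remains is the energy. The convention is this: the level is ωB97M-V/def2-TZVP//B3LYP-D3(BJ)/def2-SVP in the gas phase and the energies are given in electronic energy, unless something else is named; a barrier is counted from the separated molecules. The ring closure comes with a reaction energy of -47.4 kcal/mol in electronic energy between the separate, relaxed molecules of the two sides at ωB97M-V/def2-TZVP//B3LYP-D3(BJ)/def2-SVP in the gas phase. The climb to the saddle point is computed as a barrier of 16.0 kcal/mol in electronic energy above the separated molecules at ωB97M-V/def2-TZVP//B3LYP-D3(BJ)/def2-SVP in the gas phase. As to that height, the blind forecast of 14.5 kcal/mol for the barrier in electronic energy above the separated molecules at ωB97M-V/def2-TZVP//B3LYP-D3(BJ)/def2-SVP in the gas phase lies 1.5 kcal/mol under the calculated value and counts as a hit.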